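`N=[C:4]=[C:6]([C:2](N)=O)[NH2:9]`

C2-C4 forms and C2-C6 breaks. That is the whole job as drawn, and I start from there. The reactant is `N=[C:4]=[C:6]([C:2](N)=O)[NH2:9]`. C6 carries three things: the amide carbon C2, the amino nitrogen N9, and the cumulated carbon C4, which is itself double-bonded to an imine nitrogen. The product is `[H]/N=[C:4](\[C:2](N)=O)[C-:6]=[NH2+:9]`. Now the amide group hangs on C4. C6 keeps only C4 and N9, and it is drawn with a negative formal charge beside a positive one on N9.

So the amide group walks from one carbon to its neighbour. C2, C6 and C4 are the atoms that matter. At the saddle point the reacting atoms form a ring of three atoms. I commit to that: one step, one migrating group, two neighbouring carbons.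

The drawing also changes around the migration. C6-C4 drops to a single bond. C6-N9 rises to a double bond. Four bonds change, and I have named them all.

Now the energy. I need a convention before any number, and here it is: barriers are counted from the minimum at the reactant end of the path; unless something else is named they are given in electronic energy, in the gas phase, at B3LYP-D3(BJ)/def2-SVP. That level is also the one at which the saddle point and both minima were optimised. Every other level is a single point on those geometries.

What is open? How high is the climb at the geometry's own level? How high at each other level? Which way does each other level shift it, and by how much? What does the dispersion term do on its own?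

Now the barriers. According to the calculation, with the saddle point and the minima on both sides kept as optimised at B3LYP-D3(BJ)/def2-SVP, the barrier in electronic energy above the minimum at the reactant end of the path in the gas phase comes to 52.2 kcal/mol at B3LYP-D3(BJ)/def2-SVP, 52.7 kcal/mol at B3LYP/def2-SVP, 54.0 kcal/mol at M06-2X/def2-TZVP and 53.7 kcal/mol at ωB97M-V/def2-TZVP.

Next, the reaction energies. The geometry's own level gives an 18.1 kcal/mol reaction energy in electronic energy between the minima at the two ends of the path at B3LYP-D3(BJ)/def2-SVP in the gas phase. Leaving out the dispersion term, I find an 18.4 kcal/mol reaction energy in electronic energy between the minima at the two ends of the path at B3LYP/def2-SVP//B3LYP-D3(BJ)/def2-SVP in the gas phase. Then comes a 19.9 kcal/mol reaction energy in electronic energy between the minima at the two ends of the path at M06-2X/def2-TZVP//B3LYP-D3(BJ)/def2-SVP in the gas phase. The fourth level gives a 17.3 kcal/mol reaction energy in electronic energy between the minima at the two ends of the path at ωB97M-V/def2-TZVP//B3LYP-D3(BJ)/def2-SVP in the gas phase.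

Now the shifts of the barrier. As for dispersion, at B3LYP-D3(BJ)/def2-SVP, in electronic energy, the D3(BJ) dispersion term moves the barrier, counted from the minimum at the reactant end of the path, by 0.5 kcal/mol, which counts as about the same. Then the two remaining levels, one at a time. According to the calculation, set against B3LYP-D3(BJ)/def2-SVP, M06-2X/def2-TZVP//B3LYP-D3(BJ)/def2-SVP raises the barrier, counted from the minimum at the reactant end of the path, by 1.7 kcal/mol, both in electronic energy in the gas phase. And again according to the calculation, set against B3LYP-D3(BJ)/def2-SVP, ωB97M-V/def2-TZVP//B3LYP-D3(BJ)/def2-SVP raises the barrier, counted from the minimum at the reactant end of the path, by 1.5 kcal/mol, both in electronic energy in the gas phase.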